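`O=[C:6]1[CH:1]=[C:4](Cl)[C@H:9]1Br>>O=[C:6]=[CH:1]/[C:4](Cl)=[CH:9]/Br`

`O=[C:6]1[CH:1]=[C:4](Cl)[C@@H:9]1Oc1ccccc1>>O=[C:6]=[CH:1]/[C:4](Cl)=[CH:9]/Oc1ccccc1`

Each of the two reactions drawn here, read from left to right, is an electrocyclic ring opening of a cyclobutenone to a vinylketene.

In the bromo member and the phenoxy member alike, the reactant is built on a four-membered carbon ring that carries a ketone, one chlorine atom and one further group. Going round the ring, C6 is the carbonyl carbon, C1 bears a hydrogen, C4 bears the chlorine, and C9 bears a hydrogen and the further group and is joined back to C6. C1 and C4 share the ring double bond. In both reactions, C6-C9 breaks and the ring opens; no new bond forms between atoms that were apart. In the same step, C6-C1 rises to a double bond, C4-C9 rises to a double bond, and C1-C4 drops to a single bond. The one change between the members lies on C9: the bromo member has a bromine atom there, and the phenoxy member has a phenoxy group, attached through its oxygen atom. This group therefore sits directly on an atom that loses a bond. Each product is an open chain: a ketene unit made up of the oxygen, C6 and C1 is joined through C1-C4 to an alkene unit that ends at C9, and the chlorine and the varied group stay on their carbons.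

A barrier means, for both members, the height above the reactant at its lowest located minimum; at 1.0 kcal/mol or less a gap counts as too close to call; one set of geometries, from the gas phase, serves both media; every barrier below is an electronic energy at B3LYP-D3(BJ)/def2-SVP.

In the gas phase one finds a barrier of 21.6 kcal/mol for the bromo member and of 19.9 kcal/mol for the phenoxy member; the gap is 1.7 kcal/mol, and the lower barrier is the phenoxy member's.

In a conductor-like polarizable continuum model of toluene the barrier is 22.5 kcal/mol for the bromo member and 20.5 kcal/mol for the phenoxy member; between the two lies a gap of 2.0 kcal/mol, the phenoxy member being the lower.

With the change of medium the bromo member's barrier moves by +0.9 kcal/mol and the phenoxy member's by +0.6 kcal/mol; with its sign, as the phenoxy member's barrier less the bromo member's, the gap reads -1.7 kcal/mol and then -2.0 kcal/mol: a move of 0.3 kcal/mol.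

Among 350 counted pairs that 307 reactions of the class form, the median size of a barrier's move is 0.8 kcal/mol, that of a gap's move 0.2 kcal/mol; 0.4 kcal/mol or less holds for eight of ten gaps; where the gap is called in the gas phase, in 237 pairs, the order holds in the conductor-like model of toluene in 224, turns in none and is too close to call in 13; the count holds this pair too.

For a further pair of this class, the gap in the gas phase carries over to the conductor-like model of toluene as it is, within 0.4 kcal/mol in eight cases of ten; a barrier by itself moves by 0.8 kcal/mol in the median, at least twice as far as a gap (0.2 kcal/mol); the 0.4 kcal/mol comes from the spread of the gaps' moves and holds nothing of the error of the continuum model.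

This pair's own move of the gap, 0.3 kcal/mol, lies within the 0.4 kcal/mol of eight in ten; the phenoxy member has the lower barrier in the gas phase and in the conductor-like model of toluene alike: the order holds.

How often such an estimate holds was counted on some computed cases of the class; for further cases it may hold less often.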